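Let us put on the board the bonds we have to make and break: `Fc1c(c([c:2]c(N(C(=O)c2ccc(Cl)cn2)C[CH:4]=[CH2:5])c1)[C@]1(C)[C@@H]2C[C@]2(C#N)SC(N)=N1)F>>C1(=N[C@](C)(c2c(c(cc3[c:2]2[C@H:4]([CH2:5])CN3C(=O)c2ncc(Cl)cc2)F)F)[C@H]2[C@](C2)(S1)C#N)N`. C4-C2 forms, and it is the one new bond we have to draw. C5-C4 drops to a single bond, and in the product the unpaired electron sits on C5, a terminal methylene carbon. The change drawn is a closure of a five-membered ring by an aryl radical onto an allyl group.

Now for the neighbours of the reacting atoms. C2 sits on the benzene ring between two substituted carbons: one carries the amide nitrogen, the other a quaternary ring carbon that bears a methyl group. Two fluorines sit on the same benzene ring. The amide nitrogen also carries the allyl group and a carbonyl group joined to a chloropyridine ring. C4 is the inner alkene carbon of the allyl group, linked to C2 through a methylene group, the nitrogen and the ring carbon bearing that nitrogen.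

What do we want to know about the transition state? How far apart do C4 and C2 stand there, and how long is C5-C4? For reference, the alkene shows C5-C4 of length 1.32 Å in the path's first minimum. The computation gives C4-C2 at 2.33 Å at the transition state, and beside it C5-C4 measuring 1.34 Å at the saddle point. In the new ring we read C4-C2 measuring 1.53 Å at the path's end, alongside C5-C4 measuring 1.49 Å at the path's end.

That leaves the energy questions. How high is the barrier here, and where does the step finish? Before we answer, note that barriers count from the minimum on the reactant side, in gas-phase electronic energy. The geometries and energies rest on a neural network potential named OrbMol v2. The step comes out with a barrier of 5.1 kcal/mol. Its balance is a reaction energy of -31.0 kcal/mol, from the first minimum to the last. The path was traced from one initial conformer. The potential approximates ωB97M-V with def2-TZVPD.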